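Start with the reaction as drawn: `c1cc(C/[C:2](=[O+:5]/[O-:7])[CH2:6]c2ccoc2)co1>>c1cc(C/[C:2]([O:5][OH:7])=[CH:6]\c2ccoc2)co1`. What sits on the reacting atoms? C2 carries O5, and O5 carries the end oxygen O7, with a formal plus charge on O5 and a formal minus charge on O7. C2 also bears two carbon neighbours. One is a methylene group with a furan ring on it, and that group stays unchanged across the arrow. The other is C6, which holds H6 and a second furan ring.

The step drawn here, read from left to right, is a 1,4-shift of a hydrogen from the syn alkyl group of a carbonyl oxide to its end oxygen.

Which bonds must change? H6-O7 forms and H6-C6 breaks. C6-C2 rises to a double bond, and C2-O5 drops to a single bond. You are left with a hydroperoxide group on a carbon-carbon double bond, and the furan ring on C6 now sits on that double bond.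

What would you expect from these structures alone? The forecaster reasoned that the furan ring on C6 should weaken the carbon-hydrogen bond there. It reasoned that radical or carbanion character at C6 would spread into that ring. The forecaster judged that the second substituent on C2 should make the shift a little easier. It expected these groups to lower the barrier somewhat. The forecaster reasoned that the reaction energy should be clearly negative, with a normal carbon-carbon double bond and an ordinary peroxide linkage replacing the high-energy oxygen-oxygen unit. It argued that conjugation between the new double bond and the furan ring on C6 would add further stabilisation.

Now to the energies: what follows is electronic energy at ωB97M-V/def2-TZVP on geometries from B3LYP-D3(BJ)/def2-SVP in the gas phase wherever nothing else is named, with each barrier counted from the minimum at the reactant end of the path. How high is the saddle point? The calculation gives a barrier in electronic energy above the minimum at the reactant end of the path at ωB97M-V/def2-TZVP//B3LYP-D3(BJ)/def2-SVP in the gas phase that comes to 14.6 kcal/mol. The blind forecast of 15.5 kcal/mol for the barrier in electronic energy above the minimum at the reactant end of the path at ωB97M-V/def2-TZVP//B3LYP-D3(BJ)/def2-SVP in the gas phase lies 0.9 kcal/mol over the calculated value and counts as a hit.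

But which barrier do you quote? Take the zero-point energy in and you get a barrier in electronic energy with zero-point energy above the minimum at the reactant end of the path at ωB97M-V/def2-TZVP//B3LYP-D3(BJ)/def2-SVP in the gas phase that comes to 12.1 kcal/mol. Next comes the heat that the molecule takes up at constant pressure on its climb to the saddle point, thermal motion included. For this step you have a barrier in enthalpy above the minimum at the reactant end of the path at ωB97M-V/def2-TZVP//B3LYP-D3(BJ)/def2-SVP in the gas phase that comes to 11.7 kcal/mol. Go on to free energy and you meet a barrier in free energy (harmonic, 1 atm) above the minimum at the reactant end of the path at ωB97M-V/def2-TZVP//B3LYP-D3(BJ)/def2-SVP in the gas phase that comes to 12.8 kcal/mol. Treat the low modes differently and you arrive at a barrier in free energy (low modes after Grimme, 1 atm) above the minimum at the reactant end of the path at ωB97M-V/def2-TZVP//B3LYP-D3(BJ)/def2-SVP in the gas phase that comes to 12.4 kcal/mol. Now change the standard state: the harmonic free energy gives a barrier in free energy (harmonic, 1 M) above the minimum at the reactant end of the path at ωB97M-V/def2-TZVP//B3LYP-D3(BJ)/def2-SVP in the gas phase that comes to 12.8 kcal/mol. The low-mode treatment gives a barrier in free energy (low modes after Grimme, 1 M) above the minimum at the reactant end of the path at ωB97M-V/def2-TZVP//B3LYP-D3(BJ)/def2-SVP in the gas phase that comes to 12.4 kcal/mol.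

Where does the step lead? The path has a reaction energy of -18.4 kcal/mol in electronic energy between the minima at the two ends of the path at B3LYP-D3(BJ)/def2-SVP in the gas phase. It also has a reaction energy of -19.0 kcal/mol in electronic energy between the minima at the two ends of the path at ωB97M-V/def2-TZVP//B3LYP-D3(BJ)/def2-SVP in the gas phase. The blind forecast of -21.0 kcal/mol for the reaction energy in electronic energy between the minima at the two ends of the path at ωB97M-V/def2-TZVP//B3LYP-D3(BJ)/def2-SVP in the gas phase lies 2.0 kcal/mol under the calculated value and counts as a hit.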